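Where, between the open chain and the closed ring, does the top of the climb sit in this step? The reaction as drawn is `C[Si](C)(C)[C-:1]([C:3](C)=[CH2:6])[N+:2](C)=[CH2:5]>>C[Si](C)(C)[C:1]1=[C:3](C)[CH2:6][CH2:5][N:2]1C`. As drawn, from left to right, this step is a 1,5-electrocyclisation of a C-vinyl azomethine ylide.

Start with the drawing. C1 carries the formal negative charge and the trimethylsilyl group, and it has two further neighbours. One is N2, which bears a methyl group, the formal positive charge and a double bond to the methylene end C5. The other is C3, which bears a methyl group and a double bond to the methylene end C6. The product is a five-membered ring made of C1, C3, C6, C5 and N2. One bond forms: C5-C6 closes the ring. Nothing breaks outright, yet the drawing changes elsewhere too. N2-C5 drops to a single bond, C3-C6 drops to a single bond, and C1-C3 rises to a double bond. The trimethylsilyl group stays on C1, and both methyl groups stay where they are.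

The bond orders are of Wiberg's kind, in the IAO basis and the charges are IAO charges, at B3LYP-D3(BJ)/def2-SVP. Three things are open. How much of the new bond exists at the saddle point? How far have its three neighbouring bonds moved by then? Does either methylene end give up electrons on the way in?

The calculated saddle point comes with C5-C6 measuring 2.48 Å at the transition state, and the ring ends up with C5-C6 measuring 1.53 Å at the product end of the path. The new bond shows a C5-C6 bond order of 0.38 at the transition state, and C5-C6 stands at 26% of its change in bond order. The neighbouring bonds show a C1-C3 bond order of 1.42, an N2-C5 bond order of 1.35 and a C3-C6 bond order of 1.47.

Now the two methylene ends. The charges at the nitrogen end run from a charge of -0.29 e on C5 at the reactant end of the path to a charge of -0.24 e on C5 at the transition state. The other end has a charge of -0.37 e on C6 at the reactant end of the path and a charge of -0.37 e on C6 at the transition state.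

As for where the top of the climb sits, the saddle point is early, and the path runs in one stage.

How high is that climb, and where does the step end? Unless something else is named, an energy here is an electronic energy at ωB97M-V/def2-TZVP on geometries from B3LYP-D3(BJ)/def2-SVP in the gas phase and a barrier is counted from the reactant at its lowest located minimum. Ring closure faces a 10.4 kcal/mol barrier above the reactant at its lowest located minimum, in electronic energy at ωB97M-V/def2-TZVP//B3LYP-D3(BJ)/def2-SVP in the gas phase. The step ends with a reaction energy that comes to -46.1 kcal/mol between the reactant and the product, each at its lowest located minimum, in electronic energy at ωB97M-V/def2-TZVP//B3LYP-D3(BJ)/def2-SVP in the gas phase.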